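`c1ccc([C:3]#[N+:1][CH2-:7])cc1.Fc1ccc([C:9]#[CH:4])cc1`

The one position that varies in this series is the group on C9, and four groups are tried there: 4-fluorophenyl, 3-pyridyl, isopropyl and 2-pyridyl. Everything else in the reactants stays the same. The 4-fluorophenyl member serves as the drawn example: `c1ccc([C:3]#[N+:1][CH2-:7])cc1.Fc1ccc([C:9]#[CH:4])cc1>>Fc1ccc([C:9]2=[CH:4][CH2:7][N:1]=[C:3]2c2ccccc2)cc1`. One reactant, `c1ccc([C:3]#[N+:1][CH2-:7])cc1`, is common to all four members. It carries a phenyl ring on C3, a positive formal charge on N1 and a negative formal charge on the methylene end C7. The other reactant, `Fc1ccc([C:9]#[CH:4])cc1`, has a triple bond between C9 and C4. C4 carries one hydrogen, and C9 carries the group that varies.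

Two bonds form in every member, C3-C9 and C7-C4, and none is drawn as breaking. C9-C4 and N1-C3, drawn triple in the reactants, are drawn double in the product. Each product holds a five-membered ring with one nitrogen atom. Read round from C3, its atoms are C3, N1, C7, C4 and C9. C3 keeps its phenyl ring and C9 keeps the varied group, and these two ring atoms are now neighbours. C7 ends as a ring methylene between N1 and C4, and C4 keeps its hydrogen.

What differs, then, sits directly on C9, an atom of the new bond C3-C9. In `[CH:4]#[C:9]c1ccc(F)cc1` the carbon attached to C9 belongs to an all-carbon six-membered ring, with fluorine on the ring carbon opposite that attachment point. In `[CH:4]#[C:9]c1cccnc1` one ring carbon separates the attachment point from the ring nitrogen. In `[CH:4]#[C:9]c1ccccn1` the ring nitrogen is bonded directly to the attachment point. In `[CH:4]#[C:9]C(C)C` C9 bears a saturated carbon with two methyl groups and one hydrogen. As drawn, the members fall into two groups: three have a six-membered ring on C9, and the isopropyl member has an open chain there. Within the ring group, the 3-pyridyl and 2-pyridyl members share a ring nitrogen and differ in its place.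

Three questions are open. How high is the barrier for each group? Which other quantity changes from member to member along with it? How do the two new bonds stand at the saddle point?

Throughout, unless the sentence names something else, read every energy as electronic energy at ωB97M-V/def2-TZVP on geometries from B3LYP-D3(BJ)/def2-SVP in the gas phase and every barrier as measured from the separated molecules. Setting the fluorine-bearing ring beside the ring with its nitrogen one carbon removed, the barrier in electronic energy above the separated molecules at ωB97M-V/def2-TZVP//B3LYP-D3(BJ)/def2-SVP in the gas phase for the 4-fluorophenyl member, 6.5 kcal/mol, is lower than that for the 3-pyridyl member, 7.6 kcal/mol. The open-chain group and the ring with its nitrogen next to the attachment point form the other pair: the barrier in electronic energy above the separated molecules at ωB97M-V/def2-TZVP//B3LYP-D3(BJ)/def2-SVP in the gas phase for the 2-pyridyl member, 6.6 kcal/mol, is lower than that for the isopropyl member, 8.5 kcal/mol. The calculation gives a range of 2.0 kcal/mol between the lowest and the highest value of the barrier in electronic energy above the separated molecules at ωB97M-V/def2-TZVP//B3LYP-D3(BJ)/def2-SVP in the gas phase in the series. Beside that value stands a range of 4.0 kcal/mol between the lowest and the highest value of the barrier in electronic energy above the separated molecules at B3LYP-D3(BJ)/def2-SVP in the gas phase in the series.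

Does the reaction energy change from member to member along with the barrier? The ring closure to `Fc1ccc(C2=CCN=C2c2ccccc2)cc1` comes with a reaction energy for the 4-fluorophenyl member of -95.0 kcal/mol in electronic energy between the separate, relaxed molecules of the two sides at ωB97M-V/def2-TZVP//B3LYP-D3(BJ)/def2-SVP in the gas phase. For `C1=C(c2cccnc2)C(c2ccccc2)=NC1` the computed value is a reaction energy for the 3-pyridyl member of -95.4 kcal/mol in electronic energy between the separate, relaxed molecules of the two sides at ωB97M-V/def2-TZVP//B3LYP-D3(BJ)/def2-SVP in the gas phase. The product with the open-chain group, `CC(C)C1=CCN=C1c1ccccc1`, stands at a reaction energy for the isopropyl member of -94.0 kcal/mol in electronic energy between the separate, relaxed molecules of the two sides at ωB97M-V/def2-TZVP//B3LYP-D3(BJ)/def2-SVP in the gas phase. Its partner in the pair above, `C1=C(c2ccccn2)C(c2ccccc2)=NC1`, comes with a reaction energy for the 2-pyridyl member of -96.9 kcal/mol in electronic energy between the separate, relaxed molecules of the two sides at ωB97M-V/def2-TZVP//B3LYP-D3(BJ)/def2-SVP in the gas phase.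

Next comes the geometry of the saddle point. What distances separate the atoms that are about to bond? The optimised structures have lengths of 2.53 Å for C3-C9 and 2.41 Å for C7-C4 at the transition state of the 4-fluorophenyl member and lengths of 2.56 Å for C3-C9 and 2.40 Å for C7-C4 at the transition state of the 3-pyridyl member. The remaining two members have lengths of 2.50 Å for C3-C9 and 2.43 Å for C7-C4 at the transition state of the isopropyl member and lengths of 2.57 Å for C3-C9 and 2.39 Å for C7-C4 at the transition state of the 2-pyridyl member.

Distances give one view of the new bonds, and bond orders give another: bond orders are Wiberg bond orders in the IAO basis, at B3LYP-D3(BJ)/def2-SVP. How far have the new bonds come at the saddle point? In the calculation, the two forming bonds have made 19% of their change in bond order on average at the transition state of the 4-fluorophenyl member, and the two forming bonds have made 18% of their change in bond order on average at the transition state of the 3-pyridyl member. For the other pair, the two forming bonds have made 20% of their change in bond order on average at the transition state of the isopropyl member, and the two forming bonds have made 18% of their change in bond order on average at the transition state of the 2-pyridyl member.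

How evenly do the two bonds change within one member? In rising order of the synchronicity at the transition state: the 2-pyridyl member, 0.67, and the 3-pyridyl member, 0.70, about the same; the 4-fluorophenyl member, 0.83; the isopropyl member, 0.93. For the open-chain group there is one further fact: C7-C4 and C3-C9 are about equally far along at the transition state of the isopropyl member. As for the place of the saddle point on the path, the transition state is early in all four members.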